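What does it cost to join these two molecules into a six-membered sulfur ring? The reaction as drawn is `Br[C:9]([CH:4]=[CH2:7])=[CH2:1].C[C:5](C1CC1)=[S:3]>>C[C@@:5]1(C2CC2)[CH2:1][C:9](Br)=[CH:4][CH2:7][S:3]1`. As drawn, from left to right, this step is a hetero-Diels-Alder reaction of a diene with a thiocarbonyl compound. Partner A is `[CH2:7]=[CH:4][C:9](=[CH2:1])Br`, which bears C1, C4, C7 and C9, and partner B is `C[C:5](=[S:3])C1CC1`, which bears S3 and C5.

Start with the atoms. In partner A, C1 and C7 are the two methylene ends, C9 carries the bromine and stands next to C1, and C4 carries a hydrogen. In partner B, C5 carries a methyl group and a cyclopropyl group and is double-bonded to S3. Reading the product against the reactants, two bonds form: C1-C5 and C7-S3. C5-S3 drops to a single bond, C1-C9 and C4-C7 drop to single bonds, and C9-C4 rises to a double bond. The bromine stays on C9, and the ring runs C5, C1, C9, C4, C7, S3.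

That leaves plain questions for the bench chemist. How long are the new bonds at the transition state? Has one gone further than the other? Which partner supplies electrons? What does bending each partner into shape cost?

The calculation finds a saddle point with a single imaginary frequency of 387i cm-1, in which the reacting atoms form a ring of six atoms, exo with the cyclopropyl group as the reference. The forming bonds measure 2.26 Å for C1-C5 and 2.52 Å for C7-S3 at the transition state. The finished ring has a C1-C5 distance of 1.55 Å at the product end of the path and a C7-S3 distance of 1.85 Å.

Distances are one yardstick, and bond orders are another. By bond order is meant the Wiberg bond order in the IAO basis, by charge the IAO charge, at B3LYP-D3(BJ)/def2-SVP. How far has each new bond come? C1-C5 stands at 36% of its change in bond order at the transition state, and C7-S3 stands at 34% of its change in bond order. At the transition state, C1-C5 and C7-S3 are about equally far along. Among the bonds already present, the saddle point has C5-S3 with a bond order of 1.44 at the transition state and C9-C4 with a bond order of 1.31. This is an early transition state, and the path has a single stage.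

Which way does charge move between the partners? Partner A has given up 0.10 e of charge at the transition state, and partner B has taken up 0.10 e of charge at the transition state.

Now the price. Unless something else is named, barriers are counted from the separated molecules and given in electronic energy, in the gas phase, at B3LYP-D3(BJ)/def2-TZVP//B3LYP-D3(BJ)/def2-SVP. The climb comes out as an 11.7 kcal/mol barrier in electronic energy above the separated molecules at B3LYP-D3(BJ)/def2-TZVP//B3LYP-D3(BJ)/def2-SVP in the gas phase.

Which partner is the harder to bend? The electronic distortion energy of partner B at B3LYP-D3(BJ)/def2-SVP in the gas phase, 9.3 kcal/mol, is smaller than that of partner A, 15.5 kcal/mol. And how does the bending stand against the pull between the two? The 15.5 kcal/mol of electronic energy to distort partner A, the 9.3 kcal/mol of electronic energy to distort partner B and the electronic interaction energy of -16.8 kcal/mol between them add up to the barrier of 8.0 kcal/mol in electronic energy above the separated molecules at B3LYP-D3(BJ)/def2-SVP in the gas phase.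

How firm is the figure when the method changes? Keeping the structures of the saddle point and of the minima on both sides as B3LYP-D3(BJ)/def2-SVP gave them, the barrier in electronic energy above the separated molecules in the gas phase is 8.0 kcal/mol at B3LYP-D3(BJ)/def2-SVP, 8.4 kcal/mol at B3LYP-D3(BJ)/6-31G(d), 14.2 kcal/mol at M06-2X/def2-TZVP, 6.8 kcal/mol at PBE0-D3(BJ)/def2-SVP and 11.7 kcal/mol at B3LYP-D3(BJ)/def2-TZVP. And what happens to the barrier once a surrounding medium is added? The barrier, counted from the separated molecules, rises by 1.4 kcal/mol on the way from the gas phase into the SMD (solvation model based on density) continuum model of acetonitrile, at B3LYP-D3(BJ)/def2-SVP, in electronic energy.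

Where does the step end? The step closes with a -28.6 kcal/mol reaction energy in electronic energy between the separate, relaxed molecules of the two sides at B3LYP-D3(BJ)/def2-TZVP//B3LYP-D3(BJ)/def2-SVP in the gas phase. On the same geometries the more reliable ωB97M-V/def2-TZVP gives this step a barrier of 14.8 kcal/mol and a reaction energy of -36.9 kcal/mol.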